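`O=C(C(F)(F)F)/[CH:3]=[S+:7]/[O-:2].FC(F)(F)[C:4]#[CH:8]`

Student: What happens to the bonds when this sulfine reacts with this alkyne, and what does it cost?

Tutor: Let us begin with what sits on the reacting atoms. C3 carries one hydrogen and a carbonyl group, and that carbonyl carbon bears a trifluoromethyl group. C3 is double-bonded to S7, and S7 is bonded to O2; in the drawing S7 has a formal plus charge and O2 a formal minus charge. In the alkyne, C4 bears a second trifluoromethyl group and C8 bears a hydrogen. Here is the step as drawn: `O=C(C(F)(F)F)/[CH:3]=[S+:7]/[O-:2].FC(F)(F)[C:4]#[CH:8]>>O=C(C(F)(F)F)[C@@H:3]1[S:7][O:2][C:4](C(F)(F)F)=[CH:8]1`.

As drawn, from left to right, this step is a 1,3-dipolar cycloaddition of a sulfine (a thiocarbonyl oxide) to an alkyne. This sulfine has two forms, and this step starts from the one with the larger group on carbon across from the oxygen; its barrier and reaction energy count from that form alone.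

Now read the two sides against each other, atom by atom. Two bonds form: C3-C8 joins the carbon with the carbonyl group to the hydrogen-bearing end of the alkyne, and O2-C4 joins the oxygen to the alkyne carbon with the trifluoromethyl group. A ring of five atoms closes, running C3, S7, O2, C4, C8. C3-S7 drops to a single bond. C4-C8 is drawn triple in the alkyne and double in the ring. The formal charges on S7 and O2 are absent from the ring as drawn.

That much the drawing gives. The rest comes from the calculation. Here the level is B3LYP-D3(BJ)/def2-SVP in the gas phase, energies are told in electronic energy and a barrier is measured from the complex of the two partners, save where something else is named. Also, bond orders are Wiberg bond orders in the IAO basis.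

Keep your eye on the two new bonds, C3-C8 and O2-C4: at 25% of the stretch of the path in which the bonds change, the electronic energy at B3LYP-D3(BJ)/def2-SVP in the gas phase is 13.7 kcal/mol above the complex of the two partners, with C3-C8 at 2.41 Å (bond order 0.17), O2-C4 at 2.23 Å (0.17).

How high is the top of the path? In the calculation the step has a barrier that comes to 16.0 kcal/mol in electronic energy above the complex of the two partners at B3LYP-D3(BJ)/def2-SVP in the gas phase. Beside it stands a barrier that comes to 24.1 kcal/mol in electronic energy above the complex of the two partners at ωB97M-V/def2-TZVP//B3LYP-D3(BJ)/def2-SVP in the gas phase.

Where does the transition state lie? Early or late is judged here by the bond orders: on average the two forming bonds have come 31% of their way at the transition state (early under 40%, late over 60%), which makes it early; the place on the way, in per cent of the stretch, is a second measure. As for that place, 40% of the stretch of the path in which the bonds change lies before the transition state. The path runs in one stage.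

Turn again to C3-C8 and O2-C4: at 100% of the stretch of the path in which the bonds change, the electronic energy at B3LYP-D3(BJ)/def2-SVP in the gas phase is 39.7 kcal/mol below the complex of the two partners, with C3-C8 at 1.61 Å (bond order 0.96), O2-C4 at 1.40 Å (1.02).

The path goes on beyond the point at 100% of that stretch: the energy there is still 19.8 kcal/mol above the minimum at the product end of the path. The calculation gives a reaction energy that comes to -59.5 kcal/mol in electronic energy between the minima at the two ends of the path at B3LYP-D3(BJ)/def2-SVP in the gas phase. Oxidised sulfur needs a larger basis than def2-SVP. This step's reaction energy is better taken from ωB97M-V/def2-TZVP, which on the same geometries gives -51.7 kcal/mol.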